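In `[H]/N=[CH:1]/[C:7](=O)O.N[CH:5]=[O:6]>>[H]/N=[CH:1]/[O:6][CH:5](N)[C:7](=O)O`, C7-C5 forms, C1-O6 forms, C7-C1 breaks and C5-O6 drops to a single bond. A carbon-carbon bond forms, a carbon-oxygen bond forms, a carbon-carbon bond breaks and a carbon-oxygen double bond becomes a single bond: this step and the other members of its class, steps that start from two molecules, taken from a public data set and computed anew, share this pattern of bonds. In the steps of one class the same bonds change and the same ones share an atom; the members have at most 10 non-hydrogen atoms. The molecule on the left is a small imine acid. C1 carries one hydrogen, a double bond to a nitrogen with its own hydrogen, and the carboxylic acid carbon C7, which holds a carbonyl oxygen and a hydroxyl group. Its partner is formamide: C5 carries one hydrogen, an amino group and the double bond to O6. To a synthetic eye this is a swap of partners between two carbons, with two molecules going in and one coming out: the whole carboxylic acid group passes from C1 over to C5. At the saddle point C1, C7, C5 and O6 make a ring of four atoms. In the product C1 bears O6 where the acid group stood, and C5, now a saturated carbon, bears the acid group and O6 beside its amino group and hydrogen. The geometries come from B3LYP-D3(BJ)/def2-SVP; the barriers, electronic energies in the gas phase, count from the separated molecules. This step's barrier is 69.7 kcal/mol at M06-2X/def2-TZVP and 70.8 kcal/mol at ωB97M-V/def2-TZVP: it moves by +1.1 kcal/mol. Of its class 73 steps are computed alike: for them that move has a median of +0.9 kcal/mol, and eight of ten lie between -0.5 kcal/mol and +1.5 kcal/mol: this step lies inside that span. The class moves by +0.9 kcal/mol in the median, by less than its allowance; on a single step the median may help or not; for a next step of this class computed alike, add the class's median to its barrier at M06-2X/def2-TZVP and allow 1.4 kcal/mol either way for the barrier at ωB97M-V/def2-TZVP: the sum lay that near in eight of ten or more of the steps counted. With nothing added this step's barriers at M06-2X/def2-TZVP and at ωB97M-V/def2-TZVP lie 1.1 kcal/mol apart; the sum with the median, 70.6 kcal/mol, is 0.2 kcal/mol off, within the allowance. This step is itself among the 73 steps counted.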